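`O=[C:8]([N:6]=[N+:1]=[N-:7])[CH2:4]Cl>>[N:7]#[N:1].O=[C:8]=[N:6][CH2:4]Cl`

`CC(=O)OC[CH2:4][C:8](=O)[N:6]=[N+:1]=[N-:7]>>CC(=O)OC[CH2:4][N:6]=[C:8]=O.[N:1]#[N:7]`

Taken from left to right as drawn, the one reaction is a Curtius rearrangement and so is the other.

What stays the same in both reactions is the reacting unit and its labels: the carbonyl carbon C8 carries the azide chain N6-N1-N7 and is bonded to the methylene carbon C4. The left-hand side of each reaction is one molecule, an acyl azide. The right-hand side of each holds two molecules: an isocyanate, in which N6 stands between C4 and C8, and dinitrogen, made up of N1 and N7. In the chloro member and the acetoxymethyl member alike, the right-hand side has one new bond, C4-N6. Two bonds of the left-hand side are gone: C4-C8 breaks and N6-N1 breaks. Among the bonds present on both sides, C8-N6 is single on the left-hand side and rises to a double bond on the right-hand side, and N1-N7, drawn double on the left-hand side, is a triple bond on the right-hand side. The one group that is changed stands on C4: a chlorine atom in the chloro member, and in the acetoxymethyl member an acetoxymethyl group, joined through its methylene carbon. It sits on C4 on both sides, and C4 is itself an atom whose bonds change: bonded to C8 on the left-hand side, to N6 on the right-hand side.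

Neither the kind of energy nor the level changes: each number is an electronic reaction energy at B3LYP-D3(BJ)/def2-SVP; lower means more negative or less positive, and a lower member is named only where the two differ by more than 1.0 kcal/mol; for both members the reaction energy is taken between the separate, relaxed molecules of the two sides, right-hand side less left-hand side; the same structures, those optimised in the gas phase, are used in both media.

For the reaction energy in the gas phase the calculation returns -46.7 kcal/mol for the chloro member and -44.5 kcal/mol for the acetoxymethyl member: the chloro member is lower in reaction energy by 2.2 kcal/mol.

The reaction energies in a conductor-like polarizable continuum model of acetonitrile are -45.4 kcal/mol (the chloro member) and -43.9 kcal/mol (the acetoxymethyl member); the difference comes to 1.5 kcal/mol, and the lower value belongs to the chloro member.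

On paper, the acetoxymethyl member's reaction forwards and the chloro member's backwards add up to an exchange, whose energy is the acetoxymethyl member's reaction energy less the chloro member's.

The step from the gas phase to the conductor-like model of acetonitrile changes the reaction energy of the chloro member by +1.3 kcal/mol and that of the acetoxymethyl member by +0.6 kcal/mol: the difference goes from +2.2 kcal/mol to +1.5 kcal/mol, a change of 0.7 kcal/mol.

Within the class (297 counted pairs from 203 reactions), one reaction energy shifts by 0.6 kcal/mol and a pair's difference by 0.4 kcal/mol (median sizes); in eight pairs out of ten the difference changes by 0.9 kcal/mol at most; of 148 pairs with a lower member in the gas phase, that member is still the lower in the conductor-like model of acetonitrile in 124, the other one in none, and the call is too close in 24; this pair was itself counted.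

For a pair of the class that was not counted, the difference in the conductor-like model of acetonitrile can be put equal to the one in the gas phase, a rule that is off by 0.9 kcal/mol or less eight times out of ten; of the 148 ranked pairs the ranking survives in 124; for a single reaction energy the median shift is 0.6 kcal/mol, above the difference's 0.4 kcal/mol yet under two times that; agreement between the two settings is counted; the accuracy of the continuum model is a separate matter.

Carried over unchanged, this pair's difference would be off by 0.7 kcal/mol, within the 0.9 kcal/mol allowed; and the chloro member keeps the lower reaction energy from the gas phase to the conductor-like model of acetonitrile.

How often such an estimate holds was counted on some computed cases of the class; for further cases it may hold less often.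

With the geometries unchanged, a better level, ωB97M-V/def2-TZVP, gives gas-phase reaction energies of -55.2 kcal/mol for the chloro member and -53.3 kcal/mol for the acetoxymethyl member.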